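Two bonds have to be broken and none made in `COC(=O)c1cccc(-[n:7]2[n:2][c:4](C)[o:1][c:9]2=O)c1>>COC(=O)c1cccc([N-:7][N+:2]#[C:4]C)c1.O=[C:9]=[O:1]`: C4-O1 and N7-C9. As drawn, from left to right, this step is a loss of carbon dioxide from a 1,3,4-oxadiazol-2(3H)-one to a nitrile imine. The reactant is a five-membered ring built from N7, N2, C4, O1 and C9. N7 is the ring nitrogen that carries the aryl substituent, a benzene ring with a methyl ester group meta to N7. C4 stands between N2 and O1 and carries a methyl group. C9 stands between O1 and N7 and carries an exocyclic oxygen as a carbonyl group. Breaking C4-O1 and N7-C9 opens the ring at two places and divides it into two products. One product holds C9, O1 and the carbonyl oxygen: this is carbon dioxide, in which C9-O1, a single bond in the ring, is drawn as a double bond. The other product holds N7, N2 and C4 as an open chain, with the aryl substituent on N7 and the methyl group on C4. In this chain C4-N2, the double bond of the ring as written with localised bonds, is drawn as a triple bond. The reactant is drawn with no formal charges, whereas the nitrile imine bears a formal positive charge on N2 and a formal negative charge on N7. A solvent model enters by single points alone, on the geometries optimised in the gas phase; the level is B3LYP-D3(BJ)/def2-SVP throughout, and the kind of energy is electronic; every barrier is taken from the reactant at its lowest located minimum. This step's barrier is 53.4 kcal/mol in the gas phase and 51.3 kcal/mol in a conductor-like polarizable continuum model of toluene, a shift of -2.1 kcal/mol with the change of medium. Looking at all 111 counted steps of this class, a median shift of -2.1 kcal/mol is found, and a span of -2.8 kcal/mol to -1.4 kcal/mol for eight of ten; this step belongs to those counted and lies within that span. When a further step of the class is taken up, take 2.1 kcal/mol off the value in the gas phase, and the result estimates that step's barrier in the conductor-like model of toluene, plus or minus 0.7 kcal/mol, the farthest that the span runs from its median; no error of a continuum model is in that margin, only the spread of the shift. Put to this step, the rule gives 53.4 kcal/mol less 2.1 kcal/mol, or 51.3 kcal/mol: to the tenth the barrier computed in the conductor-like model of toluene; had nothing been taken off, 2.1 kcal/mol would lie between the two.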